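Student: How close can somebody come to the transition state of this rearrangement from the drawing alone?

Let us begin with what the forecaster had in front of it. It saw the reactant `COC[C@H:6]([CH:2]=[CH2:4])[O:7][C:5](N(C)C)=[CH2:3]` and the product `COC/[CH:6]=[CH:2]\[CH2:4][CH2:3][C:5](N(C)C)=[O:7]`, the list of bonds that change, and the level and medium for which the answer was wanted. It saw no energy, no length and no bond order. From the drawing anyone can read the following. O7 links the allylic carbon C6 to C5, and C5 carries the dimethylamino group and the methylene end C3. C6 carries the methoxymethyl group and the vinyl group made of C2 and C4. C3-C4 forms, and O7-C6 breaks. C5-O7 rises to a double bond, and C6-C2 rises to a double bond. C3-C5 drops to a single bond, and C2-C4 drops to a single bond. The six reacting atoms make up a ring of six at the transition state, and its shape is a boat.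

Now the reasoning. The forecaster reasoned that the dimethylamino group on C5 pushes electron density toward the reacting carbons. It thought that this should steady the positive character growing at C5 as the carbonyl group develops. The transition state would then be more dissociative than that of a plain allyl vinyl ether, with O7-C6 expected to be stretched and C3-C4 expected to be little developed. The forecaster argued that the boat brings C5 and C2 into repulsive contact, that this costs energy against a chair, and that it pulls both partial bonds out somewhat. The barrier should therefore lie above that of a chair path helped by the amino group. The forecaster judged that both bonds would be about midway in their change, and it concluded that the transition state would be central.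

Turn to the geometry of the saddle point. It is a true one, with a single imaginary frequency of 390i cm-1. For the new carbon-carbon bond the optimised structure has C3-C4 at 2.50 Å at the transition state, on the way to C3-C4 at 1.55 Å at the product end of the path. On this distance, the blind forecast of 2.30 Å for C3-C4 at the transition state was 0.20 Å too short. The carbon-oxygen bond starts with O7-C6 at 1.43 Å at the reactant end of the path, and the saddle point shows O7-C6 at 1.93 Å at the transition state. The forecast of 2.05 Å for O7-C6 was 0.12 Å too long, which counts as a hit.

How far along are the two bonds? A word on the scales comes in here: the bond orders are of Wiberg's kind, in the IAO basis and the charges are IAO charges, at B3LYP-D3(BJ)/def2-SVP. On these scales the saddle point has a bond order of 0.27 for C3-C4 at the transition state and a bond order of 0.43 for O7-C6. Counted as progress, C3-C4 stands at 27% of its change in bond order, and O7-C6 stands at 54% of its change in bond order. C3-C4 is thus less far along than the forecaster's guess of about midway. Over the pair, the two forming and breaking bonds have made 41% of their change in bond order on average. As to where the saddle point lies on the path, the blind forecast that the transition state would be central holds: this is a central transition state.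

What remains is the height of the climb. The convention for the energies is this: the level is ωB97M-V/def2-TZVP//B3LYP-D3(BJ)/def2-SVP in the gas phase and the energies are given in electronic energy with zero-point energy, unless something else is named; a barrier is counted from the reactant at its lowest located minimum. The product side lies at a reaction energy of -30.9 kcal/mol in electronic energy with zero-point energy between the separate, relaxed molecules of the two sides at ωB97M-V/def2-TZVP//B3LYP-D3(BJ)/def2-SVP in the gas phase. Between reactant and product the calculation finds a 28.7 kcal/mol barrier in electronic energy with zero-point energy above the reactant at its lowest located minimum at ωB97M-V/def2-TZVP//B3LYP-D3(BJ)/def2-SVP in the gas phase. Set against that number, the blind forecast of 27.5 kcal/mol for the barrier in electronic energy with zero-point energy above the reactant at its lowest located minimum at ωB97M-V/def2-TZVP//B3LYP-D3(BJ)/def2-SVP in the gas phase was 1.2 kcal/mol too low, which counts as a hit.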